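Which bonds must be made and which broken can be read from the labelled drawing: `C[C:2]#[N+:1][N-:3][CH:6]=[O:4]>>C[c:2]1[n:1][n:3][cH:6][o:4]1`. As drawn, from left to right, this step is a ring closure of an N-acyl nitrile imine to a 1,3,4-oxadiazole. C2-O4 is the new bond: O4, the oxygen of the formyl group, becomes bonded to C2, the carbon at the other end of the chain, and this closes the ring. The drawing breaks no bond outright. As drawn, C2-N1 drops from a triple to a double bond, N3-C6 rises to a double bond, and C6-O4 drops to a single bond. The reactant is an open chain with the formyl group on N3, and it carries two formal charges, plus on N1 and minus on N3; on the product side both are gone. The product is a five-membered ring with no formal charge on any atom. At the reacting carbons, C2 bears a methyl group and C6 a hydrogen.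

Throughout this class one molecule becomes another; the two reaction energies told here are taken between the reactant and the product, each at its lowest located minimum, as the product side's energy less the reactant side's; the geometries, the harmonic frequencies and the energies all come from one level, B3LYP-D3(BJ)/def2-SVP in the gas phase. In electronic energy the reaction energy is -31.5 kcal/mol, with zero-point energy -29.6 kcal/mol: this step's correction comes to +1.9 kcal/mol. Zero-point energy is what vibrations hold even at absolute zero; the number of molecules stays the same, so no free motion is traded for vibration: the correction comes from vibrations that have grown stiffer or softer. Class aside, over 14,077 computed steps in which one molecule becomes another, none larger than 26 non-hydrogen atoms, the correction has a median of 0.0 kcal/mol, and four in five lie between -0.9 kcal/mol and +1.8 kcal/mol; a step of an unknown class can go by its electronic reaction energy alone, give or take 1.8 kcal/mol. In this class by itself 134 steps are counted: a median correction of +1.6 kcal/mol, with four in five from +1.5 kcal/mol to +1.9 kcal/mol; this step lies at the upper end of that range. The class's rule gives a further step's reaction energy with zero-point energy as its electronic reaction energy plus 1.6 kcal/mol, give or take 0.3 kcal/mol (how far that range reaches from its median); the two margins come from how far the corrections scatter; the error of the level itself is in neither. Worked on this step, the rule by the count of molecules keeps -31.5 kcal/mol; computed: -29.6 kcal/mol; 1.9 kcal/mol apart, outside the count's margin of 1.8 kcal/mol. With the class known, -31.5 kcal/mol plus 1.6 kcal/mol comes to -29.9 kcal/mol, which leaves 0.3 kcal/mol to the computed -29.6 kcal/mol, inside the class's margin of 0.3 kcal/mol; the nearer estimate is the class's. On the same geometries the more reliable ωB97M-V/def2-TZVP gives this step an electronic reaction energy of -40.3 kcal/mol.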